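`C[C:1](=[O:9])[C:3](C1CCCC1)=[C:10]=[O:8].C[C:2]#[CH:4]>>C[c:1]1[o:9][c:2](C)[cH:4][c:10](=[O:8])[c:3]1C1CCCC1`

`COC(OC)[C:3](=[C:10]=[O:8])[C:1](C)=[O:9].C[C:2]#[CH:4]>>COC(OC)[c:3]1[c:10](=[O:8])[cH:4][c:2](C)[o:9][c:1]1C`

Each of the two reactions drawn here, read from left to right, is a [4+2] cycloaddition of an alpha-oxoketene with an alkyne to a 4H-pyran-4-one.

One change separates the two: C3 carries a cyclopentyl group in the cyclopentyl member and a dimethoxymethyl group in the dimethoxymethyl member, that group being a single carbon with two methoxy groups and one hydrogen on it. Everything else is common to both. One reactant is the alpha-oxoketene: C3 is double-bonded to C10, C10 is double-bonded to O8, and C3 also holds the acetyl carbon C1, whose carbonyl oxygen is O9. The partner is propyne in both, with the methyl on C2 and the hydrogen on C4. Two bonds form: O9-C2 and C10-C4. Nothing is drawn as breaking outright. O9-C1 drops to a single bond, C3-C10 drops to a single bond, C2-C4 goes from triple to double, and C1-C3 rises to a double bond. The varied group stands on C3, which gets no new bond; C3 is the direct neighbour of C10, which gets one, and of C1. Each product has a six-membered ring with one oxygen in it. Going round, that ring runs O9, C2, C4, C10, C3, C1, with O8 as the ketone oxygen on C10, methyls on C1 and C2, and the varied group still on C3.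

Gaps of 1.0 kcal/mol or less are left uncalled; every barrier below is an electronic energy in the gas phase; no structure is optimised anew for either level: the geometries are those of B3LYP-D3(BJ)/def2-SVP; both members' barriers are counted from the separated molecules.

At B3LYP-D3(BJ)/def2-SVP the calculation gives 16.3 kcal/mol for the cyclopentyl member and 13.7 kcal/mol for the dimethoxymethyl member; between the two lies a gap of 2.6 kcal/mol, the dimethoxymethyl member being the lower.

For the cyclopentyl member the barrier at B3LYP-D3(BJ)/def2-TZVP is 19.7 kcal/mol, for the dimethoxymethyl member it is 17.9 kcal/mol; between the two lies a gap of 1.8 kcal/mol, the dimethoxymethyl member being the lower.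

Going from B3LYP-D3(BJ)/def2-SVP to B3LYP-D3(BJ)/def2-TZVP, the barrier of the cyclopentyl member moves by +3.4 kcal/mol, that of the dimethoxymethyl member by +4.2 kcal/mol: the gap (the dimethoxymethyl member's barrier less the cyclopentyl member's) goes from -2.6 kcal/mol to -1.8 kcal/mol and so moves by 0.8 kcal/mol.

Across 299 counted pairs of 216 reactions in this class, the sizes of the moves have these medians: 3.6 kcal/mol for a barrier, 0.3 kcal/mol for a gap; for eight of ten gaps the move is 0.6 kcal/mol or less; the order that is called at B3LYP-D3(BJ)/def2-SVP, in 196 pairs, stands at B3LYP-D3(BJ)/def2-TZVP in 179, is turned round in none and is too close to call in 17; this pair is one of those counted.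

If a further pair of this class is in question, the gap at B3LYP-D3(BJ)/def2-TZVP is estimated as the gap at B3LYP-D3(BJ)/def2-SVP, plus or minus 0.6 kcal/mol in eight cases of ten; the barriers themselves move at least twice as far: 3.6 kcal/mol in the median against 0.3 kcal/mol; how true either level is lies outside these numbers.

This pair's gap moves by 0.8 kcal/mol, beyond the 0.6 kcal/mol that eight of ten keep; the order of the two holds, with the dimethoxymethyl member the lower at B3LYP-D3(BJ)/def2-SVP as at B3LYP-D3(BJ)/def2-TZVP.

How often such an estimate holds was counted on some computed cases of the class; for further cases it may hold less often.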